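`c1ccc(O[C:6]([CH:9]=[C:8]=[O:7])=[O:1])cc1.[CH2:2]=[O:4]>>c1ccc(O[C:6]2=[CH:9][C:8](=[O:7])[O:4][CH2:2][O:1]2)cc1`

`c1ccc(O[C:6]([CH:9]=[C:8]=[O:7])=[O:1])cc1.C[CH:2]=[O:4]>>C[C@@H:2]1[O:1][C:6](Oc2ccccc2)=[CH:9][C:8](=[O:7])[O:4]1`

The pair shown is made of two reactions of a single class: from left to right as drawn, a [4+2] cycloaddition of an alpha-oxoketene with a carbonyl compound to a 1,3-dioxin-4-one each time.

The single change between the two: on C2, the hydrogen member carries a hydrogen where the methyl member carries a methyl group. Left of each arrow, two molecules. One is the ketene, identical in both members: a phenyl ester whose carbonyl carbon C6 holds O1 and is joined through C9 to C8, with C8 doubly bonded to C9 and to O7. The other is the carbonyl partner, C2 doubly bonded to O4. Right of each arrow, one molecule, with a six-membered ring. That ring runs O1, C2, O4, C8, C9, C6 and closes back on O1.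

What's new on the right: the single bonds O1-C2 and C8-O4. As for what's gone, C2-O4 drops to a single bond, O1-C6 drops to a single bond, and C9-C8 drops to a single bond, while C6-C9 rises to a double bond. No pair of bonded atoms comes apart as drawn; what is lost is double-bond status.

Now the group. The methyl group sits directly on C2, an atom whose bonds change, on both sides: on the left on the carbonyl carbon of the partner, on the right on the ring carbon between O1 and O4. In the hydrogen member C2 bears two hydrogens on each side; in the methyl member it bears one hydrogen and the methyl group on each side.

Either member's reaction energy is a difference between the separate, relaxed molecules of the two sides: right-hand side less left-hand side; the four reaction energies are electronic energies, computed for the gas phase; reaction energies are ranked with their signs, the more negative being the lower, and not ranked at 1.0 kcal/mol or less apart; the four numbers rest on the structures optimised at B3LYP-D3(BJ)/def2-SVP.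

At B3LYP-D3(BJ)/def2-SVP the hydrogen member shows a reaction energy of -25.2 kcal/mol, the methyl member one of -22.0 kcal/mol: a difference of 3.2 kcal/mol, and the hydrogen member lies lower.

At ωB97M-V/def2-TZVP, -24.9 kcal/mol is computed as the reaction energy of the hydrogen member, -21.1 kcal/mol as that of the methyl member; the difference comes to 3.8 kcal/mol, and the lower value belongs to the hydrogen member.

Run the methyl member's reaction forwards and the hydrogen member's backwards, on paper: the energy of that exchange is the methyl member's reaction energy less the hydrogen member's.

The step from B3LYP-D3(BJ)/def2-SVP to ωB97M-V/def2-TZVP changes the reaction energy of the hydrogen member by +0.3 kcal/mol and that of the methyl member by +0.9 kcal/mol; that takes the difference from +3.2 kcal/mol to +3.8 kcal/mol: a change of 0.6 kcal/mol.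

From 468 reactions of this class 824 pairs were formed and counted: the median sizes are 1.3 kcal/mol for the shift of a reaction energy and 0.6 kcal/mol for the change of a difference; in eight pairs out of ten the change stays at 1.4 kcal/mol or less; a lower member is named at B3LYP-D3(BJ)/def2-SVP in 551 pairs; at ωB97M-V/def2-TZVP that member stays lower in 472, gives way in 1, and the call is too close in 78; this pair is part of that count.

Looking ahead to the next pair of this class, the difference at B3LYP-D3(BJ)/def2-SVP serves as the estimate at ωB97M-V/def2-TZVP, to within 1.4 kcal/mol eight times out of ten; the lower member stays the lower in 472 of 551 pairs that can be ranked; for a single reaction energy the median shift is 1.3 kcal/mol, two times the difference's 0.6 kcal/mol or more; agreement between the two settings is counted; the accuracy of either level is a separate matter.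

The rule, applied to this pair, misses by 0.6 kcal/mol, within the 1.4 kcal/mol allowed; the hydrogen member stays the lower member, at B3LYP-D3(BJ)/def2-SVP and at ωB97M-V/def2-TZVP.

How often such an estimate holds was counted on some computed cases of the class; for further cases it may hold less often.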